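Take the reaction as drawn, `O=[C:5]=[CH:7]Br.C1C[CH:9]=[CH:3]1>>O=[C:5]1[C@H:7](Br)[C@@H:9]2CC[C@H:3]12`, and ask what sits on the reacting atoms. The step drawn here, read from left to right, is a [2+2] cycloaddition of a ketene with an alkene to a cyclobutanone. In the ketene, C5 carries the oxygen and C7 carries a bromine and a hydrogen, with a double bond joining C5 and C7. The alkene is cyclobutene: C9 and C3 share its double bond, each carries one hydrogen, and each is tied to a methylene group of the ring. Which bonds change? C7-C9 forms and C5-C3 forms, while C7-C5 drops to a single bond and C3-C9 drops to a single bond. What is new in the product? You now have a cyclobutanone ring fused to the old four-membered ring along C3-C9, and C7 is a ring carbon bearing the bromine and a hydrogen beside the carbonyl carbon C5.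

On geometries from B3LYP-D3(BJ)/def2-SVP throughout: electronic energies in the gas phase, with barriers from the separated molecules. Between B3LYP-D3(BJ)/def2-SVP and B3LYP-D3(BJ)/def2-TZVP this step's barrier moves by +2.7 kcal/mol: from 21.7 kcal/mol to 24.4 kcal/mol. Eight of ten of the 76 steps of its class computed alike show a move between +2.0 kcal/mol and +4.0 kcal/mol, with a median of +2.8 kcal/mol: this step lies inside that span. Take the barrier at B3LYP-D3(BJ)/def2-SVP of a next step computed alike and add the median of its class; the barrier at B3LYP-D3(BJ)/def2-TZVP should lie within 1.2 kcal/mol of that: it held in eight of ten or more of these steps. If nothing is added, this step's barrier at B3LYP-D3(BJ)/def2-SVP is 2.7 kcal/mol off the one at B3LYP-D3(BJ)/def2-TZVP; with the median added the sum reads 24.5 kcal/mol and misses by 0.1 kcal/mol: within the allowance. The 76 steps counted include this step.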